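Note to self, on moving hydrogen from ammonia borane onto an imine.

On one side sits `[BH3-:7][NH3+:5]`. N5 and B7 are bonded to each other, N5 carries H5 and two further hydrogens, and B7 carries H7 and two further hydrogens. As drawn, N5 has a formal plus and B7 a formal minus. On the other side sits `C/[N:1]=[CH:6]/c1cc(F)cc(F)c1`. N1 carries a methyl group and is double-bonded to C6. C6 carries one hydrogen and an aryl group. That group is a six-membered benzene ring with two fluorine atoms, both meta to the point of attachment.

Now the product side: `[BH2:7][NH2:5]` and `C[NH:1][CH2:6]c1cc(F)cc(F)c1`. In the amine, N1 carries the methyl group, the former H5 and C6, while C6 carries the former H7, its old hydrogen and the ring. In the other product, N5 and B7 are still bonded to each other and each keeps two hydrogens, and the formal charges are gone as drawn. Reading the two sides against each other: H5-N5 breaks and H5-N1 forms, B7-H7 breaks and H7-C6 forms, and C6-N1 drops to a single bond. So two bonds form and two break, the hydrogen on nitrogen goes to nitrogen, and the hydrogen on boron goes to carbon.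

Open points to work through. Does the path run in a single stage or in several? How high is the barrier? Where on the path does the transition state lie? And do the four bonds to hydrogen change together, or one after the other?

Ground rules for the numbers: energies are given in electronic energy at B3LYP-D3(BJ)/def2-SVP in the gas phase, unless something else is named, and a barrier is counted from the complex of the two partners. Also, bond orders are Wiberg bond orders in the IAO basis.

At the reactant end, the things to look at are the four distances around H5 and H7, the two atoms in transit. 2% into the stretch of the path in which the bonds change, the electronic energy at B3LYP-D3(BJ)/def2-SVP in the gas phase stands at 8.4 kcal/mol above the complex of the two partners; H5-N1 is 1.69 Å long (bond order 0.14), H7-C6 is 2.09 Å long (0.05), H5-N5 is 1.05 Å long (0.77), B7-H7 is 1.23 Å long (0.92).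

On the overall shape of the profile, the path runs in one stage.

Now the top of the path. The transition state lies at 42% of the stretch of the path in which the bonds change. The saddle point carries a barrier in electronic energy above the complex of the two partners at B3LYP-D3(BJ)/def2-SVP in the gas phase that comes to 18.7 kcal/mol. Next to it I keep a barrier in electronic energy above the complex of the two partners at ωB97M-V/def2-TZVP//B3LYP-D3(BJ)/def2-SVP in the gas phase that comes to 22.6 kcal/mol.

How should that position be classed, going by the bonds rather than by the length of the path? Judged by how far the bond changes have come, the transition state is early. At the top, H5 sits between two nitrogen atoms, so the pair to check is the bond it is leaving and the bond it is joining. H5-N5 and H5-N1 are about equally far along at the transition state.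

Next, the product side of the top. The thing to look at here is what H5 and H7 are now bonded to, and what remains of their old bonds. 74% into the stretch of the path in which the bonds change, the electronic energy at B3LYP-D3(BJ)/def2-SVP in the gas phase stands at 2.8 kcal/mol below the complex of the two partners; H5-N1 is 1.02 Å long (bond order 0.82), H7-C6 is 1.15 Å long (0.79), H5-N5 is 1.75 Å long (0.09), B7-H7 is 1.75 Å long (0.13).

One open point remains. Each of the four bonds to hydrogen has its own mark on the path, and the marks are best read in pairs, one pair for each travelling hydrogen. For the pair at H5, H5-N5 reaches half of its change at 44% of the stretch of the path in which the bonds change, and H5-N1 reaches half of its change at 44% of that stretch. For the pair at H7, B7-H7 reaches half of its change at 50% of that stretch, and H7-C6 reaches half of its change at 53% of that stretch.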